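`C[N:1]1N[C:9](=O)[CH2:2][C@@H:8]1C`

On this five-membered ring N1 carries a methyl group, its neighbour C8 carries a methyl group and one hydrogen, and the carbonyl carbon C9 sits between the methylene carbon C2 and the ring nitrogen that bears hydrogen: `C[N:1]1N[C:9](=O)[CH2:2][C@@H:8]1C>>C[CH:8]=[CH2:2].C[N:1]1N[C:9]1=O`. The class of this step gathers steps that start from one molecule, drawn from two public data sets and recomputed alike, in each of which, as here, a carbon-nitrogen bond forms, a carbon-carbon bond breaks, a carbon-nitrogen bond breaks and a carbon-carbon single bond becomes a double bond. The sorting looks at the changing bonds and at which of them share an atom, at nothing beyond in the molecule; the members hold up to 10 non-hydrogen atoms. To a synthetic chemist the starting material is a pyrazolidinone, a cyclic hydrazide with its two nitrogens side by side. One molecule goes in and two come out. Two ring bonds are lost: C2-C9 breaks, cutting the carbonyl carbon from the methylene carbon, and C8-N1 breaks, cutting the methyl-bearing carbon from the nitrogen. N1-C9 is the new bond, and C8-C2 rises to a double bond. At the saddle point N1, C9, C2 and C8 form a ring of four atoms. In the products C2 is the methylene end of propene, `[CH2:2]=[CH:8]C`, and C8 is its inner carbon, with the methyl group on it. N1 and C9 now share a three-membered ring with the second nitrogen, `C[N:1]1N[C:9]1=O`, and C9 is bonded to both nitrogens and to the carbonyl oxygen. Electronic energies in the gas phase, barriers from the minimum at the reactant end of the path; both levels on geometries from B3LYP-D3(BJ)/def2-SVP. The barrier of this step: 92.7 kcal/mol at B3LYP-D3(BJ)/def2-SVP; 95.7 kcal/mol at ωB97M-V/def2-TZVP; the move, +3.0 kcal/mol. Of its class 419 steps are computed alike: for them that move has a median of +3.8 kcal/mol, and eight of ten lie between +0.7 kcal/mol and +7.7 kcal/mol: this step lies inside that span. The class's median move, +3.8 kcal/mol, is smaller than the allowance, so it is the allowance that counts; for a next step computed alike expect the barrier at ωB97M-V/def2-TZVP within 3.9 kcal/mol of its barrier at B3LYP-D3(BJ)/def2-SVP plus the class's median: it held in eight of ten or more of these steps. This step itself: 92.7 kcal/mol at B3LYP-D3(BJ)/def2-SVP against 95.7 kcal/mol at ωB97M-V/def2-TZVP, 3.0 kcal/mol apart; with the median added 96.5 kcal/mol, 0.8 kcal/mol apart: within the allowance. This step is itself among the 419 steps counted.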